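Take the bromo lactone `C[Si](C)(C)[C:8]1=[CH:9][C@@H:4]2[O:5][C:3](=O)[C@H:11]1[CH:1]=[C:10]2Br` and its hydrogen counterpart `C[Si](C)(C)[C:8]1=[CH:9][C@H:4]2[CH:10]=[CH:1][C@@H:11]1[C:3](=O)[O:5]2`. Both carry a trimethylsilyl group on C8, and C8 is joined to C11, the bridgehead that holds the carbonyl carbon C3. The other bridgehead, C4, holds the ring oxygen O5, and its neighbour C10 carries the one group that varies: bromine in one member, hydrogen in the other. The reaction as drawn for the bromo member is `C[Si](C)(C)[C:8]1=[CH:9][C@@H:4]2[O:5][C:3](=O)[C@H:11]1[CH:1]=[C:10]2Br>>C[Si](C)(C)[c:8]1[cH:9][cH:4][c:10](Br)[cH:1][cH:11]1.O=[C:3]=[O:5]`. C11-C3 and C4-O5 break, carbon dioxide leaves, and the six carbons C8, C9, C4, C10, C1 and C11 end up as a benzene ring. The hydrogen member does the same. The varied group sits on C10, which loses no bond as drawn and stands right next to C4, an atom that does.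

For what follows, the bond orders are of Wiberg's kind, in the IAO basis, at B3LYP-D3(BJ)/def2-SVP.

From these structures the forecaster reasoned that C4-O5 would be further along than C11-C3 at the transition state. It reasoned that C4 would then carry a partial positive charge spread into the C1-C10 double bond. The forecaster mistakenly expected a lone pair of the bromine to donate into that developing cation, although C10 is the middle carbon of the allyl unit, where resonance puts no positive charge, and it judged that this supposed donation would outweigh the inductive pull of the halogen. It also wrongly expected the bromine to be pressed against O5 in the reactant, where the rigid bicycle in fact holds the two apart, and to lose that supposed contact on the way to the transition state. It concluded that the bromo member would have the lower barrier, and it guessed a figure for the gap.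

What follows is electronic energy at ωB97M-V/def2-TZVP on geometries from B3LYP-D3(BJ)/def2-SVP in the gas phase wherever nothing else is named, with each barrier counted from the reactant at its lowest located minimum. The blind forecast that the bromo member would have the lower barrier does not hold: the barrier in electronic energy above the reactant at its lowest located minimum at ωB97M-V/def2-TZVP//B3LYP-D3(BJ)/def2-SVP in the gas phase for the hydrogen member, 19.2 kcal/mol, is lower than that for the bromo member, 20.4 kcal/mol. On the size of the gap, the blind forecast of 1.5 kcal/mol for the gap by which the bromo member would lie below the other, both barriers taken in electronic energy above the reactant at its lowest located minimum at ωB97M-V/def2-TZVP//B3LYP-D3(BJ)/def2-SVP in the gas phase, came out 2.7 kcal/mol too large. With bromine on C10, the barrier in electronic energy above the reactant at its lowest located minimum at ωB97M-V/def2-TZVP//B3LYP-D3(BJ)/def2-SVP in the gas phase of the bromo member lies 1.2 kcal/mol above that of the hydrogen member.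

Now to the transition states. The bromine stands next to C4, and the bond to ask about there is C4-O5. In the bromo member, C4-O5 is further along than C11-C3 at the transition state of the bromo member. For the hydrogen member, C4-O5 is further along than C11-C3 at the transition state of the hydrogen member. The other breaking bond is C11-C3, with C11 two bonds from C10 by way of C1. Bond by bond, and for the evenness of the two breaks, the two members are about the same in the mean share of their change in bond order that the two breaking bonds have made, the share of its change in bond order that C11-C3 has made, the share of its change in bond order that C4-O5 has made and the synchronicity, all at the transition state. As for where the saddle point sits on the path, the transition state is early in both members.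

The step ends at carbon dioxide and `C[Si](C)(C)c1ccc(Br)cc1` for one member, and at carbon dioxide and `C[Si](C)(C)c1ccccc1` for the other. For these two ends, the reaction energy in electronic energy between the separate, relaxed molecules of the two sides at ωB97M-V/def2-TZVP//B3LYP-D3(BJ)/def2-SVP in the gas phase for the hydrogen member, -41.0 kcal/mol, and that for the bromo member, -41.7 kcal/mol, are about the same. On the method used for the geometries, the barrier in electronic energy above the reactant at its lowest located minimum at B3LYP-D3(BJ)/def2-SVP in the gas phase for the hydrogen member, 13.9 kcal/mol, is lower than that for the bromo member, 15.3 kcal/mol.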